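The forecaster thought first of a four-centre addition, in which both new bonds would form in one event. Let us put the structures on the board and keep them there. We have the aldehyde `C[CH:5]=[O:7]` and the alkyne `C[C:1]#[C:3]N`, which bears an amino group on C3 and a methyl group on C1. The product is `C[C:1]1=[C:3](N)[C@H:5](C)[O:7]1`, a ring of four atoms. Between the drawings C5-C3 forms and O7-C1 forms. C5-O7 drops to a single bond, and C3-C1 drops to a double bond. The reacting atoms at the saddle point make a ring of four atoms as well.

Now the reasoning from the structures alone. The forecaster reasoned that the amino group would push electron density onto C1 and leave C3 as the electrophilic end of the alkyne. It reasoned that C5 would be the electrophilic atom of the aldehyde and O7 the nucleophilic one. To the forecaster the new bonds would then pair two electrophilic centres and two nucleophilic centres. The forecaster concluded that no complementarity of charge would be there to help one bond along, so both bonds would have to form in a balanced manner. On the barrier, the forecaster expected a heavy cost from this awkward four-centre arrangement. On the lengths, it expected C5-C3 to be the longer of the two forming bonds, since bonding distances between two carbons should be intrinsically longer and the oxygen lone pair should reach C1 with some ease. On position, the forecaster pictured a ring that would already bend toward its product shape, and it expected a central transition state.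

We turn to geometry. The calculation gives lengths of 1.84 Å for C5-C3 and 2.15 Å for O7-C1 at the transition state. The guess that C5-C3 would be the longer of the two does not hold. For the bonding we need a convention: by bond order is meant the Wiberg bond order in the IAO basis, by charge the IAO charge, at B3LYP-D3(BJ)/def2-SVP on the data set's geometries. With that, the calculation gives a bond order of 0.50 for C5-C3 at the transition state and a bond order of 0.21 for O7-C1. On how much of its change each has made: C5-C3 has made 51% of its change in bond order, and O7-C1 has made 22% of its change in bond order. The two bonds thus form in a less balanced manner than the forecaster expected. The two existing multiple bonds come next, and the calculation gives a bond order of 1.27 for C5-O7 and a bond order of 1.94 for C3-C1. For the charges on the aldehyde atoms it gives 0.28 e on C5 and -0.65 e on O7. On the alkyne carbons it gives 0.15 e on C1 and -0.02 e on C3. For the pair of new bonds as a whole, the two forming bonds have made 36% of their change in bond order on average, and the calculation gives a synchronicity of 0.61 at the transition state.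

How high does this saddle point stand? A word on conventions: energies are given in electronic energy at B3LYP-D3/TZVP in the gas phase, unless something else is named, and a barrier is counted from the separate reactants, each as the data set optimised it on its own. The energies are the RGD1 data set's own, at B3LYP-D3/TZVP; the set assigned the saddle point to this reaction with a trained classifier and reports no path followed from it at a DFT level; bond orders and charges are ours, at B3LYP-D3(BJ)/def2-SVP on the data set's geometries. The calculation gives a 52.8 kcal/mol barrier in electronic energy at B3LYP-D3/TZVP in the gas phase (above the separate reactants, each as the data set optimised it on its own). For the balance of the two sides it gives a reaction energy of -13.6 kcal/mol in electronic energy at B3LYP-D3/TZVP in the gas phase (between the molecules of the two sides, each as the data set optimised it on its own). For the way back it gives a 66.4 kcal/mol reverse barrier in electronic energy at B3LYP-D3/TZVP in the gas phase (above the product as the data set optimised it on its own).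

We now go through the guesses one by one. On the height: the blind forecast of 40.0 kcal/mol for the barrier in electronic energy at B3LYP-D3/TZVP in the gas phase (above the separate reactants, each as the data set optimised it on its own) came out 12.8 kcal/mol too low. On the carbon-carbon distance: the blind forecast of 2.10 Å for C5-C3 at the transition state came out 0.26 Å too long. On the oxygen-carbon distance: the forecast of 2.00 Å for O7-C1 came out 0.15 Å too short, which counts as a hit. On where the saddle point lies: the blind forecast that the transition state would be central does not hold: the saddle point is early.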